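`Br[C:6]#[N+:3][O-:2].C[C@H](Br)[CH:5]=[O:9]`

Start with the bonds to be made and broken between C6, O9, O2 and C5, and read them off this reaction: `Br[C:6]#[N+:3][O-:2].C[C@H](Br)[CH:5]=[O:9]>>C[C@H](Br)[C@@H:5]1[O:2][N:3]=[C:6](Br)[O:9]1`. The step drawn here, read from left to right, is a 1,3-dipolar cycloaddition of a nitrile oxide to a carbonyl group.

What do you have on the left? Two molecules. The first, `[O-:2][N+:3]#[C:6]Br`, is a chain of O2, N3 and C6 with a bromine atom on C6. C6 and N3 are joined by a triple bond, N3 carries a formal plus charge and O2 a formal minus charge. The second, `C[C@H](Br)[CH:5]=[O:9]`, is an aldehyde. C5 is joined to O9 by a double bond, and it also carries a hydrogen atom and a neighbouring carbon. That neighbouring carbon bears a bromine atom, a methyl group and a hydrogen atom, and it is drawn with a defined configuration. Is it a reacting atom? No: none of its bonds changes as drawn.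

Now, what has to be made? Two bonds form, C6-O9 and O2-C5. Which atom pairs with which? The formally negative oxygen O2 bonds to the carbonyl carbon C5, and the carbonyl oxygen O9 bonds to C6, the carbon that carries bromine. And what has to be broken? As drawn, no bond breaks outright. O9-C5 drops to a single bond, and C6-N3, triple on the left, is a double bond on the right.

What is new in `C[C@H](Br)[C@@H:5]1[O:2][N:3]=[C:6](Br)[O:9]1`? A ring that runs through C5, O2, N3, C6 and O9 and closes back on C5. C5 now bears two oxygen atoms and is drawn with a defined configuration, C6 keeps its bromine, and the product carries no formal charge.

Both barriers count from the separated molecules, at B3LYP-D3(BJ)/def2-SVP in the gas phase, with geometries and harmonic frequencies of that level; in this class two molecules meet at the saddle point. Zero-point energy is what a molecule's vibrations keep at absolute zero; a barrier takes in its change from starting point to saddle point. 8.8 kcal/mol in electronic energy, 9.5 kcal/mol with zero-point energy: a correction of +0.7 kcal/mol. Over 47 counted reactions of the class: a median of +1.0 kcal/mol, +0.7 kcal/mol to +1.7 kcal/mol for four in five. Adding 1.0 kcal/mol to the electronic barrier of each of these reactions gave the one with zero-point energy to within 0.7 kcal/mol in at least four cases in five: the margin to keep. For this reaction the sum is 9.8 kcal/mol, the computed barrier 9.5 kcal/mol: a gap of 0.3 kcal/mol, inside the margin.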